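The forecaster had the structures in front of it, the bonds that change, the level and the medium. It saw no number of the calculation. I start from the same place. The reaction as drawn is `CC(C)[N:1]=[N+:8]=[N-:9].C=CC(=O)[CH:2]=[CH2:4]>>C=CC(=O)[C@@H:2]1[N:9]=[N:8][N:1](C(C)C)[CH2:4]1`. The step drawn here, read from left to right, is a 1,3-dipolar cycloaddition of an azide to an alkene. I name the molecules now: partner A is `CC(C)[N:1]=[N+:8]=[N-:9]`, which bears N1, N8 and N9, and partner B is `C=CC(=O)[CH:2]=[CH2:4]`, which bears C2 and C4.

I read the drawing. N1 carries the isopropyl group. C2 carries the carbonyl group, and that carbonyl also carries an untouched vinyl group. C4 is the methylene end of the reacting double bond. Two bonds form, N1-C4 and N9-C2. N1-N8 drops to a single bond, and C4-C2 drops to a single bond. The product ring has five atoms: N1, N8, N9, C2 and C4.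

Now the forecaster's reasoning. The forecaster reasoned that the ketone would make the alkene electron-poor, with C4 as the electrophilic end. The forecaster judged that C2 would be the less electrophilic carbon. It expected N1-C4 to be the shorter forming bond and N9-C2 the longer one. It guessed a length for each of the two. The forecaster reasoned that the azide must bend considerably. It mistook the terminal nitrogen N9 for the nucleophilic end, which in an azide is the substituted nitrogen N1, and so thought the ketone would help only a little, because N9 would land on the less electrophilic carbon. The forecaster guessed a number for the barrier above the complex, in electronic energy. It pictured both bonds still long and the azide only partly bent at the saddle point. It concluded that the transition state should sit roughly midway along the path, and it called the position central.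

Those are the commitments. Now I go to the calculation. How many stages does the path have? The path runs in one stage.

I take the lengths at the saddle point one bond at a time. The optimised structure has N1-C4 measuring 1.99 Å at the transition state. The forecast of 2.15 Å for N1-C4 turned out 0.16 Å too long. Now the partner bond. The same structure has N9-C2 measuring 2.32 Å. The forecast of 2.40 Å for N9-C2 turned out 0.08 Å too long, which counts as a hit. I follow both bonds to the end of the path. The closed ring has N1-C4 measuring 1.47 Å at the product end of the path and N9-C2 measuring 1.50 Å.

Position along the path needs bond orders. By bond order is meant the Wiberg bond order in the IAO basis, by charge the IAO charge, at B3LYP-D3(BJ)/def2-SVP. The saddle point carries N1-C4 with a bond order of 0.43 at the transition state and N9-C2 with a bond order of 0.28. I turn to the bonds inside the two partners, and there I find N1-N8 with a bond order of 1.41, C4-C2 with a bond order of 1.47 and N8-N9 with a bond order of 2.15. Now I want progress. N1-C4 stands at 44% of its change in bond order, and N9-C2 stands at 28% of its change in bond order. On average the two forming bonds stand at 36% of their change in bond order. On position: the blind forecast that the transition state would be central does not hold: the saddle point is early.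

Where does the charge go at this point? Partner A has given up 0.08 e of charge at the transition state, and partner B has taken up 0.08 e of charge at the transition state. The frontier orbitals go beside that. The gap from the HOMO of partner A to the LUMO of partner B at B3LYP-D3(BJ)/def2-SVP, 4.6 eV, is smaller than the gap from the HOMO of partner B to the LUMO of partner A at B3LYP-D3(BJ)/def2-SVP, 6.4 eV.

Now energies. I fix the convention: unless the sentence names something else, read every energy as electronic energy at ωB97M-V/def2-TZVP on geometries from B3LYP-D3(BJ)/def2-SVP in the gas phase and every barrier as measured from the complex of the two partners. What does it cost to distort each partner? The electronic distortion energy of partner B at B3LYP-D3(BJ)/def2-SVP in the gas phase, 6.8 kcal/mol, is smaller than that of partner A, 18.5 kcal/mol. Against that stands the contact between them, and I note an electronic interaction energy of -19.3 kcal/mol between the two distorted partners at the transition state at B3LYP-D3(BJ)/def2-SVP in the gas phase. The 18.5 kcal/mol of electronic energy to distort partner A, the 6.8 kcal/mol of electronic energy to distort partner B and the electronic interaction energy of -19.3 kcal/mol between them add up to the barrier of 6.0 kcal/mol in electronic energy above the separated molecules at B3LYP-D3(BJ)/def2-SVP in the gas phase.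

Does the medium touch this number? The barrier, counted from the separated molecules, moves by 0.1 kcal/mol on the way from the gas phase into the SMD (solvation model based on density) continuum model of toluene, at B3LYP-D3(BJ)/def2-SVP, in electronic energy: the two values count as about the same. The barrier, counted from the separated molecules, moves by 0.7 kcal/mol on the way from the gas phase into the SMD (solvation model based on density) continuum model of acetonitrile, at B3LYP-D3(BJ)/def2-SVP, in electronic energy: the two values count as about the same. The barrier, counted from the separated molecules, rises by 1.8 kcal/mol on the way from the gas phase into a conductor-like polarizable continuum model of acetonitrile, at B3LYP-D3(BJ)/def2-SVP, in electronic energy.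

One more number before the climb itself. Between the two ends of the path I record a reaction energy of -25.2 kcal/mol at ωB97M-V/def2-TZVP//B3LYP-D3(BJ)/def2-SVP in the gas phase, in electronic energy, between the minima at the two ends of the path.

Last, the climb from the complex. I try another functional, and the calculation has an 18.0 kcal/mol barrier at M06-2X/def2-TZVP//B3LYP-D3(BJ)/def2-SVP in the gas phase, in electronic energy, above the complex of the two partners. The reference value comes as a 16.6 kcal/mol barrier at ωB97M-V/def2-TZVP//B3LYP-D3(BJ)/def2-SVP in the gas phase, in electronic energy, above the complex of the two partners. The blind forecast of 22.0 kcal/mol for the barrier in electronic energy above the complex of the two partners at ωB97M-V/def2-TZVP//B3LYP-D3(BJ)/def2-SVP in the gas phase turned out 5.4 kcal/mol too high.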